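A: In `O=[S:3]1(=O)[CH2:7][CH:2]=[CH:9][C@H:6]1Oc1ccccc1>>O=[S:3]=O.c1ccc(O/[CH:6]=[CH:9]\[CH:2]=[CH2:7])cc1` two bonds have to break, C7-S3 and C6-S3, and no pair of atoms that starts unbonded ends up bonded.

B: So S3 leaves the ring with both of its oxygen atoms?

A: Yes. S3 is bonded to C7 and C6 in the five-membered ring, and it carries two oxygen atoms. Cut both ring bonds at S3 and it departs as sulfur dioxide, `O=S=O`.

B: What stays behind?

A: A chain of four carbons: C7, C2, C9, C6. That chain is the backbone of the diene `C=C/C=C\Oc1ccccc1`.

B: Where do the double bonds stand in that chain?

A: The ring of the reactant has its one double bond at C2-C9. In the diene, C2-C9 drops to a single bond. C7-C2 rises to a double bond, and C9-C6 rises to a double bond.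

B: And the substituents?

A: C7 is the methylene end: it has two hydrogens in the ring, and it is the terminal carbon of the diene. C6 bears the phenoxy group through its oxygen, and that oxygen stays on C6. None of the bonds of the phenyl ring changes.

B: C6 is a stereocentre in the reactant. What becomes of it?

A: As drawn it has S3, the oxygen, C9 and a hydrogen on it. With S3 gone it has three neighbours and is a stereocentre no longer. The new double bond C9-C6 is drawn with the oxygen and C2 on the same side.

B: One end of S3 is a methylene carbon and the other carries the phenoxy group. How high is the barrier?

A: Each number in a solvent rests on single points at the gas-phase geometries, in electronic energy at B3LYP-D3(BJ)/def2-SVP, and is set against the gas phase; the barrier is counted from the minimum at the reactant end of the path; up to 0.5 kcal/mol counts as about the same. For this extrusion the calculation gives a barrier of 17.1 kcal/mol in the gas phase.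

B: Acetonitrile raises the barrier by 0.2 kcal/mol in the conductor-like model and raises it by 0.3 kcal/mol in SMD: both count as about the same as in the gas phase.

A: Toluene raises the barrier by 0.1 kcal/mol in the conductor-like model and raises it by 0.1 kcal/mol in SMD: both count as about the same as in the gas phase.

B: In the conductor-like model the barrier comes out about the same in acetonitrile and in toluene: 0.1 kcal/mol apart.

A: The charges are IAO charges. The labelled atoms as drawn are S3 and the four ring carbons C7, C2, C9 and C6: C7-S3 and C6-S3 break, C7-C2 and C9-C6 rise to double bonds, and C2-C9 drops to a single bond.

B: Signs aside, the labelled atoms bear 0.42 e less charge at the transition state than at the reactant end of the path. Take 100 steps computed alike whose labelled atoms bear over 0.10 e less charge, signs aside, at the transition state: acetonitrile in the conductor-like model lowers the barrier in 31 of them, leaves it about the same in 36 and raises it in 33; this step is among the 36 with about the same barrier; in SMD acetonitrile leaves this step's barrier about the same. B3LYP-D3(BJ)/def2-SVP puts this step's gas-phase barrier too low: on the same geometries ωB97M-V/def2-TZVP gives 29.9 kcal/mol.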